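On one partner, `Cl[C:3]#[N+:9][N-:7]c1ccccc1`, a chlorine sits on the terminal carbon C3 and a phenyl ring on the terminal nitrogen N7, with N9 between them; N9 carries the formal positive charge and N7 the formal negative charge. On the other partner, `CO[CH:8]=[CH2:1]`, a methoxy group sits on C8, and C1 is a bare methylene end of the double bond. Each partner thus brings two reacting ends: C3 and N7 on the one side, C8 and C1 on the other. Two pairings of these ends are open.

In the route named substituted carbon at carbon, C3-C8 forms and N7-C1 forms, as in `Cl[C:3]#[N+:9][N-:7]c1ccccc1.CO[CH:8]=[CH2:1]>>CO[C@H:8]1[C:3](Cl)=[N:9][N:7](c2ccccc2)[CH2:1]1`. The methoxy-bearing carbon ends up bonded to the chlorinated carbon in `CO[C@@H:8]1[CH2:1][N:7](c2ccccc2)[N:9]=[C:3]1Cl`. In the route named substituted carbon at nitrogen, C3-C1 forms and N7-C8 forms, as in `Cl[C:3]#[N+:9][N-:7]c1ccccc1.CO[CH:8]=[CH2:1]>>CO[C@@H:8]1[N:7](c2ccccc2)[N:9]=[C:3](Cl)[CH2:1]1`. Here the methoxy-bearing carbon ends up bonded to the phenyl-bearing nitrogen in `CO[C@H:8]1[CH2:1][C:3](Cl)=[N:9][N:7]1c1ccccc1`. Two bonds form on either route. Each product has a single bond between C8 and C1 and a double bond between C3 and N9. At the transition state of either route the reacting atoms form a ring of five atoms. The fork lies in which end meets which.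

The forecaster reasoned that the oxygen of the methoxy group would push electron density onto C1. The forecaster expected that C3 would be the electrophilic end of its partner and N7 the nucleophilic end. It reasoned that the bond joining C1 to C3 would control the outcome. It argued that the oxygen lone pair on C8 would suit that carbon to receive N7. The forecaster judged that joining C3 to C8 would mismatch the orbital coefficients. The forecaster expected that the substituted carbon at nitrogen path would have the lower barrier by a clear gap.

Barriers are counted from the separated molecules; unless something else is named they are given in electronic energy, in the gas phase, at ωB97M-V/def2-TZVP//B3LYP-D3(BJ)/def2-SVP. On the order of the two barriers, the blind forecast that the substituted carbon at nitrogen path would have the lower barrier holds: the barrier in electronic energy above the separated molecules at ωB97M-V/def2-TZVP//B3LYP-D3(BJ)/def2-SVP in the gas phase on the substituted carbon at nitrogen path, 3.8 kcal/mol, is lower than that on the substituted carbon at carbon path, 6.3 kcal/mol. The blind forecast of 4.0 kcal/mol for the gap by which the substituted carbon at nitrogen path would lie below the other, both barriers taken in electronic energy above the separated molecules at ωB97M-V/def2-TZVP//B3LYP-D3(BJ)/def2-SVP in the gas phase, came out 1.5 kcal/mol too large, which counts as a hit.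

The saddle points themselves come next, and with them the state of the forming bonds. Bond orders are Wiberg bond orders in the IAO basis, at B3LYP-D3(BJ)/def2-SVP. Along the route that joins C3 to C8, C3-C8 has made 24% of its change in bond order at the transition state of the substituted carbon at carbon path, and N7-C1 has made 20% of its change in bond order. The rival route joins C3 to C1 and N7 to C8. There, C3-C1 has made 20% of its change in bond order at the transition state of the substituted carbon at nitrogen path, and N7-C8 has made 12% of its change in bond order.

With both routes followed to their saddle points, the two can be set side by side. The substituted carbon at nitrogen path is favoured over the substituted carbon at carbon path, of the paths computed. The barrier in electronic energy above the separated molecules at ωB97M-V/def2-TZVP//B3LYP-D3(BJ)/def2-SVP in the gas phase of the substituted carbon at nitrogen path lies 2.5 kcal/mol below that of the substituted carbon at carbon path.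

What distinguishes the two transition states? Where do they lie along the path? The transition state is early in both paths. Two measures place them side by side. One is the mean progress of the forming bonds: the mean share of their change in bond order that the two forming bonds have made at the transition state of the substituted carbon at carbon path, 22%, is larger than that at the transition state of the substituted carbon at nitrogen path, 16%. The other is the synchronicity: the synchronicity at the transition state of the substituted carbon at nitrogen path, 0.76, is smaller than that at the transition state of the substituted carbon at carbon path, 0.92.

A second reading of the same two saddle points comes from the level of the geometries, and the reader can set it beside the gap given above: the barrier in electronic energy above the separated molecules at B3LYP-D3(BJ)/def2-SVP in the gas phase on the substituted carbon at carbon path, 2.1 kcal/mol, is higher than that on the substituted carbon at nitrogen path, -1.3 kcal/mol.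

Beyond the saddle points stand the two five-membered ring products. The reaction energy in electronic energy between the separate, relaxed molecules of the two sides at ωB97M-V/def2-TZVP//B3LYP-D3(BJ)/def2-SVP in the gas phase on the substituted carbon at nitrogen path, -77.5 kcal/mol, is lower than that on the substituted carbon at carbon path, -71.2 kcal/mol.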